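`COC(C[C@@:6]1([O:3]C)[N:4]=[N:5]1)OC`

A: The reactant holds a three-membered ring of one carbon and two nitrogens. C6 is the ring carbon, and N4 and N5 are the ring nitrogens, joined to each other by a double bond. C6 also carries a methoxy group through O3 and a chain that starts with a methylene and ends on a carbon with two methoxy groups.

B: Then which bonds are in play?

A: Here is the step as drawn: `COC(C[C@@:6]1([O:3]C)[N:4]=[N:5]1)OC>>COC(C[C:6][O:3]C)OC.[N:4]#[N:5]`. C6-N4 and C6-N5 both break. N4 and N5 leave as a separate molecule, and C6 keeps only two neighbours, O3 and the methylene. As drawn, from left to right, this step is a loss of dinitrogen from a diazirine to a carbene.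

B: So what is open? How high is the barrier, and from which point is it counted? Does the number move when the starting point changes? How far apart do the levels lie on the same geometries? And what does a continuum solvent do to it?

A: We need a convention for the count. Energies are given in electronic energy at ωB97M-V/def2-TZVP//B3LYP-D3(BJ)/def2-SVP in the gas phase, unless something else is named, and a barrier is counted from the reactant at its lowest located minimum. For this ring opening, the calculation arrives at a barrier of 30.5 kcal/mol in electronic energy above the reactant at its lowest located minimum at ωB97M-V/def2-TZVP//B3LYP-D3(BJ)/def2-SVP in the gas phase.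

B: Only one molecule goes in, so there are no two partners to separate. What other zero does the path offer?

A: Its own reactant end, which yields a barrier of 30.5 kcal/mol in electronic energy above the minimum at the reactant end of the path at ωB97M-V/def2-TZVP//B3LYP-D3(BJ)/def2-SVP in the gas phase.

B: Now put the levels side by side.

A: Keeping the structures of the saddle point and of the minima on both sides as B3LYP-D3(BJ)/def2-SVP gave them, the barrier in electronic energy above the reactant at its lowest located minimum in the gas phase is 28.7 kcal/mol at B3LYP-D3(BJ)/def2-SVP, 25.1 kcal/mol at B3LYP-D3(BJ)/def2-TZVP, 33.3 kcal/mol at M06-2X/6-311+G(d,p), 35.0 kcal/mol at ωB97X-D/def2-SVP and 30.5 kcal/mol at ωB97M-V/def2-TZVP.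

B: And each shift against the level of the geometries?

A: Take the same functional with its other basis set: set against B3LYP-D3(BJ)/def2-SVP, B3LYP-D3(BJ)/def2-TZVP//B3LYP-D3(BJ)/def2-SVP lowers the barrier, counted from the reactant at its lowest located minimum, by 3.6 kcal/mol, both in electronic energy in the gas phase. Next, set against B3LYP-D3(BJ)/def2-SVP, M06-2X/6-311+G(d,p)//B3LYP-D3(BJ)/def2-SVP raises the barrier, counted from the reactant at its lowest located minimum, by 4.6 kcal/mol, both in electronic energy in the gas phase. Then there is the third comparison: set against B3LYP-D3(BJ)/def2-SVP, ωB97X-D/def2-SVP//B3LYP-D3(BJ)/def2-SVP raises the barrier, counted from the reactant at its lowest located minimum, by 6.3 kcal/mol, both in electronic energy in the gas phase.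

B: What about the continuum models?

A: There are four of them to go through. Going from the gas phase to a conductor-like polarizable continuum model of acetonitrile at B3LYP-D3(BJ)/def2-SVP, in electronic energy, moves the barrier, counted from the reactant at its lowest located minimum, by 0.9 kcal/mol, which counts as about the same. In the second model of that solvent, going from the gas phase to the SMD (solvation model based on density) continuum model of acetonitrile at B3LYP-D3(BJ)/def2-SVP, in electronic energy, moves the barrier, counted from the reactant at its lowest located minimum, by 0.5 kcal/mol, which counts as about the same. Turning to the other solvent, going from the gas phase to a conductor-like polarizable continuum model of toluene at B3LYP-D3(BJ)/def2-SVP, in electronic energy, moves the barrier, counted from the reactant at its lowest located minimum, by 0.4 kcal/mol, which counts as about the same. Finally, going from the gas phase to the SMD (solvation model based on density) continuum model of toluene at B3LYP-D3(BJ)/def2-SVP, in electronic energy, moves the barrier, counted from the reactant at its lowest located minimum, by 0.1 kcal/mol, which counts as about the same.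

B: Where does the step lead?

A: The step has a reaction energy in electronic energy between the minima at the two ends of the path at ωB97M-V/def2-TZVP//B3LYP-D3(BJ)/def2-SVP in the gas phase that comes to -4.7 kcal/mol. It also has a reaction energy in electronic energy between the minima at the two ends of the path at B3LYP-D3(BJ)/def2-SVP in the gas phase that comes to 0.2 kcal/mol.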